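Reading the drawing, groups at the reacting atoms: `C/C(C1CCC1)=[C:8]1\[CH2:6][C:7](=O)[O:1]1>>CC(C1CCC1)=[C:8]=[O:1].O=[C:7]=[CH2:6]`. As drawn, from left to right, this step is a [2+2] cycloreversion of a 4-alkylidene beta-lactone to two ketenes. The reactant has a four-membered ring made of O1, C7, C6 and C8. C8 carries a double bond out of the ring, to a carbon that bears a methyl group and a cyclobutyl group. C6 is a methylene carbon with two hydrogens, sitting between C8 and C7. C7 is the carbonyl carbon of the lactone, with its carbonyl oxygen outside the ring. O1 is the ring oxygen, singly bonded to C7 and C8. Two ring bonds break, C6-C8 and C7-O1, and these two share no atom. C6-C7 rises to a double bond in `[CH2:6]=[C:7]=O`, whose central carbon C7 also carries the carbonyl oxygen. O1-C8 rises to a double bond in `CC(=[C:8]=[O:1])C1CCC1`, whose central carbon C8 also carries the carbon with the methyl and cyclobutyl groups. The geometries are those optimised in the gas phase, and a solvent model enters by single-point energies on them; all barriers rest on electronic energies from B3LYP-D3(BJ)/def2-SVP; every barrier is taken from the reactant at its lowest located minimum. The barrier of this step is 51.4 kcal/mol in the gas phase, 46.2 kcal/mol in a conductor-like polarizable continuum model of acetonitrile, and the shift is -5.2 kcal/mol. In the class as counted, 55 steps, the median of the shifts is -4.7 kcal/mol, and -7.1 kcal/mol to -2.9 kcal/mol is the span of eight in ten; this step is one of the counted; it lies within that span. If a further step of this class is in question, the estimate of the barrier in the conductor-like model of acetonitrile is the value in the gas phase less 4.7 kcal/mol, the margin being 2.4 kcal/mol, the farthest that the span runs from its median; the margin speaks of the shift alone and leaves open whether the continuum model is right; at 2.4 kcal/mol the margin is over half of the median's 4.7 kcal/mol: the rule says which way the barrier shifts rather than how far. This step's barrier by the rule is 51.4 kcal/mol less 4.7 kcal/mol, which is 46.7 kcal/mol; computed in the conductor-like model of acetonitrile, the barrier is 46.2 kcal/mol; the gap, 0.5 kcal/mol, lies inside the margin; had nothing been taken off, 5.2 kcal/mol would lie between the two.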